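`C/[N+:5]([O-:6])=[CH:8]/C1CC1.FC(F)(F)[C:7]#[CH:9]>>C[N:5]1[O:6][CH:9]=[C:7](C(F)(F)F)[C@H:8]1C1CC1`

`CC/[CH:8]=[N+:5](/C)[O-:6].FC(F)(F)[C:7]#[CH:9]>>CC[C@@H:8]1[N:5](C)[O:6][CH:9]=[C:7]1C(F)(F)F`

Taken from left to right as drawn, each of the two reactions is a 1,3-dipolar cycloaddition of a nitrone to an alkyne.

The single change between the two structures is the group on C8: a cyclopropyl ring in the cyclopropyl member, an ethyl chain in the ethyl member. On the left-hand side of each reaction stand two molecules. One is the nitrone, with C8 double-bonded to N5, and with a methyl group and O6 on N5; N5 carries the formal positive charge and O6 the formal negative one. The other is the alkyne, with C7 triple-bonded to C9, a trifluoromethyl group on C7 and a hydrogen on C9. On the right-hand side stands one molecule, a five-membered ring running N5, O6, C9, C7, C8 and back to N5, with no formal charges. Two bonds are new in both members: C8-C7 forms and O6-C9 forms. C8-N5 drops to a single bond, and C7-C9 drops to a double bond. No pair of atoms bonded on the left-hand side comes apart on the right-hand side. The varied group is attached directly to C8, an atom whose bonds change: on the left-hand side it stands on the carbon of the nitrone double bond, and on the right-hand side on a ring carbon that also holds N5, C7 and a hydrogen.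

The four reaction energies are electronic energies, computed for the gas phase; a difference of 1.0 kcal/mol or less is too close to call; above that, the lower reaction energy is the more negative or less positive one; either member's reaction energy is a difference between the separate, relaxed molecules of the two sides: right-hand side less left-hand side; at neither level is a structure relaxed again: reactants and products stand as optimised at B3LYP-D3(BJ)/def2-SVP.

For the reaction energy at B3LYP-D3(BJ)/def2-SVP the calculation returns -58.4 kcal/mol for the cyclopropyl member and -58.3 kcal/mol for the ethyl member; neither is named as the lower, since 0.1 kcal/mol is too close to call.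

The reaction energies at B3LYP-D3(BJ)/def2-TZVP are -48.8 kcal/mol (the cyclopropyl member) and -50.0 kcal/mol (the ethyl member); the difference comes to 1.2 kcal/mol, and the lower value belongs to the ethyl member.

Subtracting the cyclopropyl member's reaction energy from the ethyl member's gives the energy of a formal exchange: the ethyl member's reaction forwards, the cyclopropyl member's backwards.

Between B3LYP-D3(BJ)/def2-SVP and B3LYP-D3(BJ)/def2-TZVP the shifts in reaction energy are +9.6 kcal/mol for the cyclopropyl member, +8.3 kcal/mol for the ethyl member; the difference between the two changes by 1.3 kcal/mol, from +0.1 kcal/mol to -1.2 kcal/mol.

For 301 counted pairs from 307 reactions of the class, by size, reaction energies shift by 7.6 kcal/mol in the median and differences change by 0.6 kcal/mol; eight in ten differences change by no more than 1.0 kcal/mol; ranking is possible at B3LYP-D3(BJ)/def2-SVP for 193 pairs: at B3LYP-D3(BJ)/def2-TZVP the ranking comes out the same in 177, opposite in none, too close to call in 16; the pairs counted for the class include this pair.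

For one more pair from the class, carry the difference at B3LYP-D3(BJ)/def2-SVP over unchanged; eight times out of ten the difference at B3LYP-D3(BJ)/def2-TZVP lies within 1.0 kcal/mol of that; the lower member stays the lower in 177 of 193 pairs that can be ranked; a difference changes by 0.6 kcal/mol in the median, a reaction energy on its own shifts by 7.6 kcal/mol: at least twice as much; what is measured is the change of level, not the error of either level.

Carried over unchanged, this pair's difference would be off by 1.3 kcal/mol, outside the 1.0 kcal/mol allowed; at B3LYP-D3(BJ)/def2-SVP no lower member can be named, while at B3LYP-D3(BJ)/def2-TZVP the ethyl member lies lower.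

How often such an estimate holds was counted on some computed cases of the class; for further cases it may hold less often.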